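Groups on the reacting atoms first, straight from the drawing. In `[F:9][C:2][F:7]` the lone carbon C2 bears two fluorines, F9 and F7, and no other substituent. In `CC(C)(C=O)[C:3]#[CH:5]` the reacting atoms are C3 and C5, the two carbons of a terminal triple bond. C5 is the end carbon and bears one hydrogen. C3 is joined to a quaternary carbon, which holds two methyl groups and an aldehyde group, so the aldehyde group stands one atom removed from C3. The whole step as drawn: `[F:9][C:2][F:7].CC(C)(C=O)[C:3]#[CH:5]>>CC(C)(C=O)[C:3]1=[CH:5][C:2]1([F:9])[F:7]`. As drawn, from left to right, this step is an addition of a singlet carbene to an alkyne (a cyclopropene forms). Two bonds form, C2-C5 and C2-C3, and both of them start at the same atom, C2. C5-C3, drawn triple in the alkyne, drops to a double bond. New in `CC(C)(C=O)[C:3]1=[CH:5][C:2]1([F:9])[F:7]` is a three-membered ring of C2, C3 and C5, with the double bond inside it. C2 now has four bonds: F9, F7 and one each to C3 and C5.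

One level throughout, B3LYP-D3(BJ)/def2-SVP, geometries and harmonic frequencies included; 298.15 K, ideal gases at 1 atm each; in this class two molecules meet at the saddle point; each barrier is taken from the separated molecules. To reach a free energy of activation the electronic barrier is corrected for zero-point energy, for thermal enthalpy and, through minus the temperature times its change, for entropy. This step's barrier is 6.1 kcal/mol in electronic energy and 17.4 kcal/mol in free energy: a correction of +11.3 kcal/mol. +11.1 kcal/mol is the entropy term by itself: where two molecules moved and turned freely, one unit does so at the saddle point, and the rest has become vibration. With 112 of the class's steps counted the median correction is +11.8 kcal/mol; four in five range from +10.7 kcal/mol to +12.6 kcal/mol; the step told here lies inside that range. A margin of 1.1 kcal/mol around the electronic barrier plus 11.8 kcal/mol took in at least four in five of these steps: keep it for a further step. The rule's answer for this step is 17.9 kcal/mol, the calculated barrier 17.4 kcal/mol; they part by 0.5 kcal/mol: inside the margin. On the same geometries the more reliable ωB97M-V/def2-TZVP gives this step an electronic barrier of 13.3 kcal/mol.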